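The cyanomethyl member: `[N-:7]=[N+:5]=[O:1].C/[CH:9]=[CH:6]/CC#N>>C[C@H:9]1[N:7]=[N:5][O:1][C@@H:6]1CC#N`

The tert-butoxy member: `[N-:7]=[N+:5]=[O:1].CC(C)(C)O/[CH:6]=[CH:9]/C>>CC(C)(C)O[C@@H:6]1[O:1][N:5]=[N:7][C@H:9]1C`

Read from left to right, both reactions drawn here are of one class: each is a 1,3-dipolar cycloaddition of nitrous oxide to an alkene.

A single group separates the two alkenes: the substituent on C6 is a cyanomethyl group in the cyanomethyl member and a tert-butoxy group in the tert-butoxy member. The cyanomethyl group is bound to C6 through its methylene carbon, which bears the cyano group; the tert-butoxy group is bound to C6 through its oxygen, which bears the tert-butyl group. C6 is joined to C9 by the carbon-carbon double bond, and C9 bears a methyl group in both members. The two substituents stand trans across this double bond. The other partner is nitrous oxide, a three-atom chain with N7 at one end, N5 in the centre and O1 at the other end; as drawn, N7 has a formal negative charge and N5 a formal positive charge. Two bonds form: O1-C6 and N7-C9. The varied group sits directly on an atom that gains a bond. C6-C9 drops to a single bond, and O1-N5 drops to a single bond. Each product is a ring of five atoms, O1, N5, N7, C9 and C6, with a double bond between N5 and N7 as drawn, the methyl group on C9 and the varied group on C6.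

A barrier means, for both members, the height above the separated molecules; the level and the medium stay the same throughout: B3LYP-D3(BJ)/def2-SVP, in the gas phase; no lower barrier is named where the two lie within 1.0 kcal/mol; the geometries come from B3LYP-D3(BJ)/def2-SVP for both kinds of energy, the harmonic frequencies from the same level; for the free energies every molecule counts as an ideal gas at 1 atm and 298.15 K; the free energy, unlike the electronic energy, counts that two separate molecules give up free motion to reach one saddle point.

In electronic energy the calculation gives 24.8 kcal/mol for the cyanomethyl member and 18.8 kcal/mol for the tert-butoxy member, a gap of 6.0 kcal/mol with the tert-butoxy member as the lower.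

In free energy one finds a barrier of 36.5 kcal/mol for the cyanomethyl member and of 31.5 kcal/mol for the tert-butoxy member; the tert-butoxy member's is the lower by 5.0 kcal/mol.

The barriers move by +11.7 kcal/mol for the cyanomethyl member and by +12.7 kcal/mol for the tert-butoxy member between electronic energy and free energy; the gap between the two, counted as the tert-butoxy member's barrier less the cyanomethyl member's, changes from -6.0 kcal/mol to -5.0 kcal/mol, by 1.0 kcal/mol.

With 214 pairs of 201 reactions of this class counted, barriers move by 12.1 kcal/mol in the median, gaps by 0.3 kcal/mol, each taken without its sign; in eight of ten pairs the gap moves by 0.7 kcal/mol at most; of the 120 pairs whose gap is called in electronic energy, the order in free energy is the same in 103, the reverse in none and too close to call in 17; the count takes in this pair too.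

Turning to a further pair of the class, what the gap is in electronic energy serves as the estimate in free energy, and eight of ten stay within 0.7 kcal/mol of that; against a gap's 0.3 kcal/mol, a barrier's own median move is 12.1 kcal/mol: twice as much or more; none of these numbers says how accurate the harmonic treatment is.

Here the gap moves by 1.0 kcal/mol, which is beyond the allowance of 0.7 kcal/mol; and the order stands: the lower barrier is the tert-butoxy member's in electronic energy and in free energy.

How often such an estimate holds was counted on some computed cases of the class; for further cases it may hold less often.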